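Notes to self on `C=CC[N+:8](=[CH2:3])[O-:4].CO/[CH:9]=[CH:1]/C>>C=CC[N:8]1[CH2:3][C@@H:9](OC)[C@H:1](C)[O:4]1`. In the nitrone `C=CC[N+:8](=[CH2:3])[O-:4]`, N8 carries an allyl group and the formal positive charge, O4 carries the formal negative charge, and C3 is an unsubstituted methylene end double-bonded to N8. The alkene `C/[CH:1]=[CH:9]/OC` is drawn trans: C9 bears a methoxy group through its oxygen, C1 bears a methyl group, and each also holds one hydrogen. The step drawn here, read from left to right, is a 1,3-dipolar cycloaddition of a nitrone to an alkene. Two bonds form: C3-C9 joins the methylene end to the methoxy-bearing carbon, and O4-C1 joins the nitrone oxygen to the methyl-bearing carbon. C3-N8 drops to a single bond, and C9-C1 drops to a single bond. New in `C=CC[N:8]1[CH2:3][C@@H:9](OC)[C@H:1](C)[O:4]1` is a neutral five-membered ring of N8, C3, C9, C1 and O4; C9 now bears methoxy and C3 as neighbours, C1 bears methyl and O4, and both are drawn as stereocentres. The two barriers told here count from the separated molecules; in this class two molecules meet at the saddle point; all at B3LYP-D3(BJ)/def2-SVP in the gas phase, the geometries and harmonic frequencies too. This step's numbers are for its endo transition state, which lies above the exo one. Endo and exo go by the alkene's methyl group here, and not by its ether group. The zero-point energy is the vibrational energy left at absolute zero; the saddle point's share less the starting point's is added to the electronic barrier. +1.2 kcal/mol: that is the correction of this step, whose barrier is 13.9 kcal/mol in electronic energy and 15.1 kcal/mol with zero-point energy. +1.6 kcal/mol is the median correction over 319 of the class's steps, and +1.2 kcal/mol to +1.9 kcal/mol holds four in five of them; the step told here lies at the lower end of that range. A margin of 0.4 kcal/mol around the electronic barrier plus 1.6 kcal/mol took in at least four in five of these steps: keep it for a further step. This step's own sum, 15.5 kcal/mol, misses the computed 15.1 kcal/mol by 0.4 kcal/mol: inside the margin.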